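Could you take me through this step, from the drawn structures to its barrier? Start with the groups at the reacting atoms in `[H]/N=[CH:8]/C=C.[H]/N=[CH:7]\[O:3]C>>C[OH:3].[H]/N=[CH:7]\[C:8](C=C)=N/[H]`. C8 carries the hydrogen H8 and a vinyl group, and it is double-bonded to a nitrogen that bears a hydrogen. C7 carries one hydrogen of its own, a double bond to a nitrogen of the same kind, and the oxygen O3, which bears a methyl group. A carbon-carbon bond forms, a hydrogen-oxygen bond forms, a carbon-hydrogen bond breaks and a carbon-oxygen bond breaks: this pattern the step shares with the other members of its class, steps that start from two molecules, all from a public data set, all recomputed alike. The sorting looks at the changing bonds and at which of them share an atom, at nothing beyond in the molecules; the members hold up to 10 non-hydrogen atoms. The molecule with C8 is an imine whose carbon-nitrogen double bond stands next to the carbon-carbon double bond of the vinyl group. The molecule with C7 is a methyl imidate, an imine carbon with a methoxy group on it. Each molecule gives up one bond at its reacting carbon: C8-H8 breaks in the vinyl imine, and C7-O3 breaks in the imidate. C7-C8 forms between the two carbons, and O3-H8 forms between the oxygen and the hydrogen taken from C8. At the saddle point C7, C8, H8 and O3 form a ring of four atoms. The products are methanol, with the former H8 now on O3 beside the methyl group, and a diimine, with C7 now bearing C8 in place of O3 and C8 bearing C7 in place of H8. On geometries from B3LYP-D3(BJ)/def2-SVP throughout: electronic energies in the gas phase, with barriers from the separated molecules. From M06-2X/def2-TZVP to ωB97M-V/def2-TZVP this step's barrier goes from 86.0 kcal/mol to 85.0 kcal/mol: by -1.0 kcal/mol. For that change the class's median is -0.8 kcal/mol over 72 steps computed alike; eight of ten lie between -1.4 kcal/mol and -0.3 kcal/mol; this step lies inside that span. The rule to carry over to a next step of this class computed alike: barrier at M06-2X/def2-TZVP plus the class's median gives the barrier at ωB97M-V/def2-TZVP, within 0.6 kcal/mol for eight of ten or more of the steps counted. Left as it stands, this step's 86.0 kcal/mol at M06-2X/def2-TZVP lies 1.0 kcal/mol from its barrier at ωB97M-V/def2-TZVP; the class's median added gives a sum of 85.2 kcal/mol, 0.2 kcal/mol away: within the allowance. The 72 steps counted include this step.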